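`C[C:6](=O)[NH:5][CH:3](ON)[CH:9](C)C`

Four atoms, C3, N5, C6 and C9, make up the ring at the saddle point of `C[C:6](=O)[NH:5][CH:3](ON)[CH:9](C)C>>C[C:6](=O)[CH:9](C)C.[H]/[N:5]=[CH:3]/ON`. This step is classed by the bonds that change in it: a carbon-carbon bond forms, a carbon-carbon bond breaks, a carbon-nitrogen bond breaks and a carbon-nitrogen single bond becomes a double bond; the other members are steps that start from one molecule, taken from two public data sets and computed anew, that share this pattern. Of a structure only the changing bonds, and which of them have an atom in common, decide on membership; 10 non-hydrogen atoms is the largest member's size.

The single reactant `C[C:6](=O)[NH:5][CH:3](ON)[CH:9](C)C` is an amide with one hydrogen on its nitrogen. C6 is the carbonyl carbon of the acetyl group, and it carries the carbonyl oxygen, a methyl group and N5. N5 links C6 to C3 and carries the hydrogen. C3 has four different neighbours: a hydrogen, N5, C9 and the oxygen of an aminooxy group. C9 is the central carbon of an isopropyl group, bonded to C3, to two methyl groups and to a hydrogen. In the drawing, the chain of reacting atoms runs from C6 through N5 and C3 to C9, and its two ends, C6 and C9, share no bond.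

C9-C6 forms, C9-C3 breaks and C6-N5 breaks, while C3-N5 rises to a double bond. Two molecules stand on the product side. One is the ketone `C[C:6](=O)[CH:9](C)C`, in which the carbonyl carbon C6 bears the isopropyl group through C9. The other is the imine `[H]/[N:5]=[CH:3]/ON`, in which C3 bears a hydrogen and the aminooxy oxygen, and N5 bears a hydrogen. As drawn, that hydrogen on N5 and the oxygen on C3 stand on opposite sides of the double bond.

The two barriers are taken from the minimum at the reactant end of the path; one level serves throughout, B3LYP-D3(BJ)/def2-SVP in the gas phase, for geometries and harmonic frequencies too; in this class one molecule passes through the saddle point. No vibration is ever at rest; what all of them keep at absolute zero is the zero-point energy, and its change enters the barrier. This step's barrier goes from 90.4 kcal/mol in electronic energy to 87.9 kcal/mol with zero-point energy: by -2.5 kcal/mol. Four in five of 151 counted steps of the class show a correction from -4.2 kcal/mol to -2.4 kcal/mol, median -3.2 kcal/mol; this step's correction lies inside that range. With only the electronic barrier of a further step in hand: take off 3.2 kcal/mol, keep 1.0 kcal/mol as margin; at least four of five counted steps lay inside. For this step the median correction gives 87.2 kcal/mol, the computed barrier 87.9 kcal/mol: a gap of 0.7 kcal/mol, inside the margin.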